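`N[C:8]1=[N:4][C:5](=O)[C:9](O)(O)N1`

Four atoms carry the whole change in this step: C9, C5, N4 and C8 form a ring of four atoms at the saddle point. The reactant `N[C:8]1=[N:4][C:5](=O)[C:9](O)(O)N1` is a five-membered ring as drawn. In it C8 bears an amino group and is double-bonded to N4, N4 is attached to the carbonyl carbon C5, and C5 is attached to C9, the carbon with two hydroxyl groups. A ring nitrogen links C9 back to C8. The product `N[C:8]1([N:4]=[C:5]=O)N[C:9]1(O)O` is a three-membered ring made of C8, that nitrogen and C9, with N4 and C5 now outside it as an isocyanate group on C8.

Reading the two drawings against each other gives the bond changes. C9-C5 breaks. C9-C8 forms. C8-N4 drops to a single bond. C5-N4 rises to a double bond. In effect C9 moves from C5 to C8 across the N4 bridge.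

The saddle point and the minima on both sides of it were optimised at B3LYP-D3(BJ)/def2-SVP in the gas phase; every other level enters as a single point on those geometries. Two things are open. How high is the barrier for this ring contraction? And by how much does that number differ among the levels applied to this one saddle point?

A convention comes before any energy: unless something else is named, an energy here is an electronic energy at B3LYP-D3(BJ)/def2-SVP in the gas phase, and a barrier is counted from the minimum at the reactant end of the path. With that settled, the barriers can be set out: on the geometries optimised at B3LYP-D3(BJ)/def2-SVP, the saddle point's and those of the minima on both sides, the barrier in electronic energy above the minimum at the reactant end of the path in the gas phase comes to 79.2 kcal/mol at B3LYP-D3(BJ)/def2-SVP, 79.3 kcal/mol at B3LYP/def2-SVP, 78.4 kcal/mol at M06-2X/def2-TZVP and 80.0 kcal/mol at ωB97M-V/def2-TZVP.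

The reaction energy belongs in a paragraph of its own. The geometry's own level yields a 39.4 kcal/mol reaction energy in electronic energy between the minima at the two ends of the path at B3LYP-D3(BJ)/def2-SVP in the gas phase. The second entry is a 38.8 kcal/mol reaction energy in electronic energy between the minima at the two ends of the path at B3LYP/def2-SVP//B3LYP-D3(BJ)/def2-SVP in the gas phase. Next stands a 37.3 kcal/mol reaction energy in electronic energy between the minima at the two ends of the path at M06-2X/def2-TZVP//B3LYP-D3(BJ)/def2-SVP in the gas phase. The remaining level returns a 40.2 kcal/mol reaction energy in electronic energy between the minima at the two ends of the path at ωB97M-V/def2-TZVP//B3LYP-D3(BJ)/def2-SVP in the gas phase.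

The shifts of the barrier against the geometry's own level are taken in the same order of levels. In electronic energy in the gas phase, the change from B3LYP-D3(BJ)/def2-SVP to B3LYP/def2-SVP//B3LYP-D3(BJ)/def2-SVP moves the barrier, counted from the minimum at the reactant end of the path, by 0.1 kcal/mol, which counts as about the same. In electronic energy in the gas phase, the change from B3LYP-D3(BJ)/def2-SVP to M06-2X/def2-TZVP//B3LYP-D3(BJ)/def2-SVP moves the barrier, counted from the minimum at the reactant end of the path, by 0.7 kcal/mol, which counts as about the same. In electronic energy in the gas phase, the change from B3LYP-D3(BJ)/def2-SVP to ωB97M-V/def2-TZVP//B3LYP-D3(BJ)/def2-SVP moves the barrier, counted from the minimum at the reactant end of the path, by 0.8 kcal/mol, which counts as about the same.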